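Question: what barriers do the four cycloaddition paths between a fluorodiene and an arylacetaldehyde show, and what sets their transition states apart?

Answer: start with the two molecules as drawn, the diene `F/[CH:4]=[CH:7]/[CH:1]=[CH2:3]` and the aldehyde `Brc1ccc(C[CH:5]=[O:2])cc1`. Fluorine sits on C4, one terminal carbon of the diene, while C3 at the other terminus is a bare methylene end. Between them stand C7 and C1, each carrying one hydrogen. The carbonyl carbon C5 carries one hydrogen and a benzyl group with bromine para on its ring, and O2 is the carbonyl oxygen.

The two molecules can join in two ways. On the ortho paths C4-C5 and C3-O2 form, as in `F/[CH:4]=[CH:7]/[CH:1]=[CH2:3].Brc1ccc(C[CH:5]=[O:2])cc1>>F[C@H:4]1[CH:7]=[CH:1][CH2:3][O:2][C@H:5]1Cc1ccc(Br)cc1`. On the meta paths C3-C5 and C4-O2 form, as in `F/[CH:4]=[CH:7]/[CH:1]=[CH2:3].Brc1ccc(C[CH:5]=[O:2])cc1>>F[C@H:4]1[CH:7]=[CH:1][CH2:3][C@@H:5](Cc2ccc(Br)cc2)[O:2]1`. On every path C7-C1 rises to a double bond, and C4-C7, C1-C3 and C5-O2 each drop to a single bond. The reacting atoms form a ring of six atoms at each transition state, and each way of joining goes by two names, endo and exo. The ortho products are `F[C@H]1C=CCO[C@H]1Cc1ccc(Br)cc1` for endo and `F[C@@H]1C=CCO[C@H]1Cc1ccc(Br)cc1` for exo, with fluorine and the benzyl group on neighbouring ring carbons. The meta products are `F[C@H]1C=CC[C@@H](Cc2ccc(Br)cc2)O1` for endo and `F[C@H]1C=CC[C@H](Cc2ccc(Br)cc2)O1` for exo, with fluorine and the ring oxygen on the same carbon.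

The forecaster reasoned that the fluorine on C4 would push the largest occupied-orbital amplitude toward C3. It expected that C3 would bond to the electrophilic carbon C5 and that O2 would close onto C4. The forecaster thought that lone-pair donation from oxygen into the carbon-fluorine antibond would stabilize the meta arrangement. Both ortho barriers should therefore lie above both meta barriers. The forecaster reasoned that the unsubstituted C3 would leave room for the benzyl group on the meta paths, so endo meta should lie just below exo meta. The forecaster reasoned that the benzyl group would come close to the fluorine on the endo ortho path, so endo ortho should lie above exo ortho.

Energies are given in electronic energy at ωB97M-V/def2-TZVP//B3LYP-D3(BJ)/def2-SVP in the gas phase and a barrier is counted from the separated molecules, unless something else is named. On the four barriers, the blind forecast that the barriers would rise in the order the endo meta path, the exo meta path, the exo ortho path and the endo ortho path holds as far as the calculation tells them apart: in rising order of the barrier in electronic energy above the separated molecules at ωB97M-V/def2-TZVP//B3LYP-D3(BJ)/def2-SVP in the gas phase: the endo meta path, 19.8 kcal/mol, and the exo meta path, 20.5 kcal/mol, about the same; the endo ortho path, 23.9 kcal/mol, and the exo ortho path, 24.5 kcal/mol, about the same.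

Within the meta pair, the barrier in electronic energy above the separated molecules at ωB97M-V/def2-TZVP//B3LYP-D3(BJ)/def2-SVP in the gas phase of the exo meta path and that of the endo meta path lie 0.7 kcal/mol apart, which counts as about the same. The endo meta path and the exo meta path lie too close to name a winner. Across the fork, the barrier in electronic energy above the separated molecules at ωB97M-V/def2-TZVP//B3LYP-D3(BJ)/def2-SVP in the gas phase of the endo ortho path lies 4.1 kcal/mol above that of the endo meta path. Likewise, the barrier in electronic energy above the separated molecules at ωB97M-V/def2-TZVP//B3LYP-D3(BJ)/def2-SVP in the gas phase of the exo ortho path lies 4.7 kcal/mol above that of the endo meta path.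

How far have the new bonds come at each transition state? Bond orders are Wiberg bond orders in the IAO basis, at B3LYP-D3(BJ)/def2-SVP. Take the meta pair, with C3-C5 and C4-O2 as its new bonds. C3-C5 has covered 49% of the way to its product bond order at the transition state of the endo meta path, and C4-O2 has covered 28% of the way to its product bond order. At the transition state of the endo meta path, C3-C5 is further along than C4-O2. C3-C5 has covered 47% of the way to its product bond order at the transition state of the exo meta path, and C4-O2 has covered 30% of the way to its product bond order. C3-C5 is further along than C4-O2 at the transition state of the exo meta path. Over both bonds, on average the two forming bonds stand at 39% of their change in bond order at the transition state of the endo meta path, and the transition state of the endo meta path is early. For its exo partner, on average the two forming bonds stand at 38% of their change in bond order at the transition state of the exo meta path, and the transition state of the exo meta path is early.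

The ortho pair has C4-C5 and C3-O2 as its new bonds. C4-C5 has covered 47% of the way to its product bond order at the transition state of the endo ortho path, and C3-O2 has covered 36% of the way to its product bond order. C4-C5 has covered 46% of the way to its product bond order at the transition state of the exo ortho path, and C3-O2 has covered 36% of the way to its product bond order. Over both bonds, on average the two forming bonds stand at 42% of their change in bond order at the transition state of the endo ortho path, and the transition state of the endo ortho path is central. For its exo partner, on average the two forming bonds stand at 41% of their change in bond order at the transition state of the exo ortho path, and the transition state of the exo ortho path is central.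

Setting the four transition states side by side, in rising order of the synchronicity at the transition state: the endo meta path, 0.74, and the exo meta path, 0.79, about the same; the endo ortho path, 0.87, and the exo ortho path, 0.88, about the same.

The endo meta path has a barrier of 13.6 kcal/mol in electronic energy above the separated molecules at B3LYP-D3(BJ)/def2-SVP in the gas phase on the endo meta path. The exo meta path has a barrier of 14.8 kcal/mol in electronic energy above the separated molecules at B3LYP-D3(BJ)/def2-SVP in the gas phase on the exo meta path. The endo ortho path has a barrier of 17.0 kcal/mol in electronic energy above the separated molecules at B3LYP-D3(BJ)/def2-SVP in the gas phase on the endo ortho path. The exo ortho path has a barrier of 18.1 kcal/mol in electronic energy above the separated molecules at B3LYP-D3(BJ)/def2-SVP in the gas phase on the exo ortho path.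

Now the products: in rising order of the reaction energy in electronic energy between the separate, relaxed molecules of the two sides at ωB97M-V/def2-TZVP//B3LYP-D3(BJ)/def2-SVP in the gas phase: the exo meta path, -38.1 kcal/mol; the endo meta path, -35.9 kcal/mol; the exo ortho path, -30.0 kcal/mol; the endo ortho path, -27.1 kcal/mol. Does the reaction energy go along with the barrier here?

Among the four paths, in every pair that differs in both, the lower barrier in electronic energy above the separated molecules at ωB97M-V/def2-TZVP//B3LYP-D3(BJ)/def2-SVP in the gas phase goes with the lower reaction energy between the separate, relaxed molecules of the two sides.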